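Step to work through: `O=[S@:8](c1ccccc1)[O:1][CH2:3][C:7](Br)=[CH2:4]>>O=[S:8](c1ccccc1)([CH2:4][C:7](Br)=[CH2:3])=[O:1]`.

S8 carries a phenyl ring and a doubly bonded oxygen besides O1. O1 sits on the methylene carbon C3, C3 sits on C7, and C7 carries a bromine and the terminal methylene C4. As drawn, from left to right, this step is a [2,3] rearrangement of an allyl sulfinate to an allyl sulfone.

Reading the two sides against each other: C4-S8 forms and C3-O1 breaks. C7-C3 rises to a double bond, C4-C7 drops to a single bond, and O1-S8 rises to a double bond. The bromine and the phenyl ring stay where they are. Open questions: does all of this happen in one go, which of the two bonds moves first, and how high is the climb?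

On the first, the path runs in one stage. The atoms S8, O1, C3, C7 and C4 form a ring of five at the transition state. Two reference lengths: C3-O1 measuring 1.42 Å at the reactant end of the path and C4-S8 measuring 1.84 Å at the product end of the path. How long are the two bonds at the top? The calculation has C4-S8 at 2.48 Å and C3-O1 at 2.00 Å at the transition state.

By bond order is meant the Wiberg bond order in the IAO basis, by charge the IAO charge, at B3LYP-D3(BJ)/def2-SVP. How far has each bond come? C3-O1 has made 58% of its change in bond order at the transition state, and C4-S8 has made 34% of its change in bond order. As for the sequence, along the path C3-O1 changes before C4-S8. Where between reactant and product does the saddle point lie? The two forming and breaking bonds have made 46% of their change in bond order on average at the transition state, and this is a central transition state.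

Where does the charge go as the carbon-oxygen bond breaks? The calculation puts -0.56 e on O1 at the reactant end of the path, then -0.72 e on O1 at the transition state. For sulfur the pair is 1.23 e on S8 at the reactant end of the path and 1.46 e on S8 at the transition state.

Now the energies. Unless something else is named, an energy here is an electronic energy at ωB97M-V/def2-TZVP on geometries from B3LYP-D3(BJ)/def2-SVP in the gas phase and a barrier is counted from the reactant at its lowest located minimum. The calculation gives a barrier of 37.5 kcal/mol above the reactant at its lowest located minimum, in electronic energy at ωB97M-V/def2-TZVP//B3LYP-D3(BJ)/def2-SVP in the gas phase. And where does the step end? The computed profile closes with a reaction energy of -10.1 kcal/mol between the reactant and the product, each at its lowest located minimum, in electronic energy at ωB97M-V/def2-TZVP//B3LYP-D3(BJ)/def2-SVP in the gas phase.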